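Question: furan adds to fluorobenzoquinone in four ways; which bonds does each path make, how high is each barrier, and what goes with the barrier?

Begin with the structures as drawn. The diene is `o1[cH:10][cH:9][cH:2][cH:3]1`, a five-membered ring in which C10 and C3 each carry one hydrogen and sit next to the ring oxygen, while C9 and C2 lie between them. The partner is `O=C1C=CC(=O)[CH:8]=[C:1]1F`, a six-membered ring with two carbonyl groups and two carbon-carbon double bonds between them. One double bond joins C1, which bears the fluorine, to C8, which bears a hydrogen. The same molecule labelled on its other side is `O=C1C=C(F)C(=O)[CH:4]=[CH:5]1`, where C4 and C5 each carry only a hydrogen. Every one of these four carbons stands next to a carbonyl carbon.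

This gives the fork. On path 3 and path 4 the new bonds are C10-C1 and C3-C8, and C1 ends with four carbon or fluorine neighbours and no hydrogen. On path 1 and path 2 the new bonds are C10-C5 and C3-C4, and the fluorine stays on the double bond that is left in the product. In each case the reacting atoms form a ring of six atoms at the transition state, and C9-C2 rises to a double bond, while C10-C9, C2-C3 and the reacting quinone double bond (C1-C8 or C4-C5) drop to single bonds. Path 1 and path 3 are endo, path 2 and path 4 are exo. The product of path 3 is `O=C1C=CC(=O)[C@]2(F)[C@@H]3C=C[C@@H](O3)[C@H]12`, that of path 2 `O=C1C=C(F)C(=O)[C@H]2[C@@H]1[C@@H]1C=C[C@H]2O1`, that of path 4 `O=C1C=CC(=O)[C@@]2(F)[C@@H]3C=C[C@@H](O3)[C@@H]12`, and that of path 1 `O=C1C=C(F)C(=O)[C@H]2[C@@H]1[C@H]1C=C[C@@H]2O1`.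

From the structures alone, the forecaster reasoned that the choice of double bond should matter above the endo or exo choice. It reasoned that the lone pairs of the fluorine would push electron density back into the C1-C8 double bond and blunt its electrophilicity, and that C1 would become a quaternary centre with little room. Both effects were expected to raise the barriers of paths 3 and 4 above those of paths 1 and 2. Within each pair the forecaster thought that the endo approach would gain from overlap of the furan with the carbonyl groups, which the exo approach should lack. The barriers were therefore expected to go up in the order path 1, path 2, path 3, path 4.

For the energies, the level is ωB97M-V/def2-TZVP//B3LYP-D3(BJ)/def2-SVP in the gas phase and the energies are given in electronic energy, unless something else is named; a barrier is counted from the separated molecules. On the ranking, the blind forecast that the barriers would rise in the order path 1, path 2, path 3 and path 4 holds as far as the calculation tells them apart: in rising order of the barrier in electronic energy above the separated molecules at ωB97M-V/def2-TZVP//B3LYP-D3(BJ)/def2-SVP in the gas phase: path 1, 13.5 kcal/mol; path 2, 14.6 kcal/mol; path 4, 17.1 kcal/mol, and path 3, 17.2 kcal/mol, about the same.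

Now follow each path to its saddle point. For the fluorinated double bond, endo, C3-C8 at the transition state of path 3, 2.07 Å, is longer than C10-C1, 2.02 Å. For what is said on bonds in progress, bond orders are Wiberg bond orders in the IAO basis and charges are IAO charges, at B3LYP-D3(BJ)/def2-SVP. By that count, at the transition state of path 3, C10-C1 and C3-C8 are about equally far along. The optimised structure of the exo approach to the hydrogen-bearing double bond has C10-C5 at 2.01 Å and C3-C4 at 2.14 Å at the transition state of path 2. On the exo path at the fluorinated double bond, C3-C8 at the transition state of path 4, 2.01 Å, is shorter than C10-C1, 2.14 Å. The endo saddle point at C4 and C5 shows C10-C5 at 1.99 Å and C3-C4 at 2.14 Å at the transition state of path 1. As for the place along the reaction, the transition state is central in all four paths.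

The charges on the quinone carbons set the two double bonds side by side. The calculation finds 0.22 e on C1 at the transition state of path 3 and -0.23 e on C8. The other endo structure carries -0.19 e on C5 at the transition state of path 1 and -0.22 e on C4.

Then the verdict: path 1 is favoured over path 2, of the paths computed. As to the gap, the barrier in electronic energy above the separated molecules at ωB97M-V/def2-TZVP//B3LYP-D3(BJ)/def2-SVP in the gas phase of path 1 lies 1.1 kcal/mol below that of path 2. Across the fork, the barrier in electronic energy above the separated molecules at ωB97M-V/def2-TZVP//B3LYP-D3(BJ)/def2-SVP in the gas phase of path 1 lies 3.7 kcal/mol below that of path 3.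

Does the reaction energy go along with the barrier here? Among the four paths, in every pair that differs in both, the lower barrier in electronic energy above the separated molecules at ωB97M-V/def2-TZVP//B3LYP-D3(BJ)/def2-SVP in the gas phase goes with the lower reaction energy between the separate, relaxed molecules of the two sides; in one further pair the barrier differs though the reaction energy does not.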